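On the left of `CO[C:3]1=[N:8][C@H:7](c2cccc(F)c2)[CH2:1]1>>CO[C:3](/[N:8]=[CH:7]/c1cccc(F)c1)=[CH2:1]`, a methoxy group sits on C3 and a meta-fluorophenyl group on C7, and the methylene carbon C1 is bonded to both of these carbons. The step drawn here, read from left to right, is a four-electron ring opening of a 1-azetine.

What does the ring of the reactant hold? In `CO[C:3]1=[N:8][C@H:7](c2cccc(F)c2)[CH2:1]1`, four atoms make up the ring: read round it, they are C3, N8, C7 and C1. C3-N8 is drawn as a double bond, and N8-C7, C1-C7 and C1-C3 are drawn as single bonds.

What does each of these atoms carry beyond the ring? C3 bears the oxygen of the methoxy group and has no hydrogen. N8 bears nothing outside the ring. C7 bears one hydrogen and the phenyl ring, whose fluorine stands meta to C7, and it is the one stereocentre of the molecule. C1 bears two hydrogens. Neither side of the reaction carries a formal charge, and the two molecules are isomers.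

Which bonds change? C1-C7 breaks, and no bond forms between atoms that were apart in the reactant. C1-C3 rises to a double bond, N8-C7 rises to a double bond, and C3-N8 drops to a single bond.

What stays as it was? The methoxy group, the phenyl ring and its fluorine appear unchanged on both sides. No hydrogen changes its atom.

What is new in the product? `CO[C:3](/[N:8]=[CH:7]/c1cccc(F)c1)=[CH2:1]` is an open chain with no ring other than the phenyl ring, and no stereocentre. Its two double bonds are separated by the single bond from C3 to N8, with C1 now a methylene end. The double bond N8-C7 is drawn with C3 and the phenyl ring trans.

Counted from the reactant at its lowest located minimum; in this class one molecule passes through the saddle point; all at B3LYP-D3(BJ)/def2-SVP, geometries and harmonic frequencies too, as an ideal gas at 298.15 K and 1 atm. From electronic to Gibbs free energy a barrier adds three changes: zero-point energy, thermal enthalpy, and entropy times minus the temperature. The barrier goes from 29.0 kcal/mol in electronic energy to 27.7 kcal/mol in free energy: by -1.3 kcal/mol. In the 329 reactions counted for this class the median correction is -1.6 kcal/mol, four in five from -2.4 kcal/mol to -1.1 kcal/mol; here it lies inside that range. Among these reactions a correction of -1.6 kcal/mol brought the electronic barrier to the one in free energy, within a margin of 0.8 kcal/mol, in at least four cases in five. Here: 29.0 kcal/mol less 1.6 kcal/mol leaves 27.4 kcal/mol, against 27.7 kcal/mol computed: 0.3 kcal/mol apart, inside the margin.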